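`c1cc([C@@H:9]2[CH:6]=[CH:5][CH2:7][N:2]=[N:3]2)co1>>c1cc(/[CH:9]=[CH:6]\[CH:5]=[CH2:7])co1.[N:3]#[N:2]`

`Fc1ccccc1[C@H:9]1[CH:6]=[CH:5][CH2:7][N:2]=[N:3]1>>Fc1ccccc1/[CH:9]=[CH:6]\[CH:5]=[CH2:7].[N:2]#[N:3]`

As drawn, from left to right, either reaction is a retro-Diels-Alder loss of dinitrogen from a 3,6-dihydropyridazine to a diene.

What stays the same in the 3-furyl member and the 2-fluorophenyl member is the six-membered ring, read round as C9, C6, C5, C7, N2, N3 and back to C9. It holds two double bonds, one between C6 and C5 and one between N2 and N3. C7 is a methylene carbon bonded to N2; C9 is a stereocentre bonded to N3, C6, one hydrogen and the aryl group. Two bonds break, C9-N3 and C7-N2, so both ring nitrogens leave as one unit. C9-C6 rises to a double bond, C5-C7 rises to a double bond, and C6-C5 drops to a single bond. N2-N3 is drawn double in the ring and triple in the product.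

The one group that changes is the aryl group on C9: a furan ring attached through a carbon that is not bonded to the furan oxygen in the 3-furyl member, a benzene ring with fluorine on the carbon next to the attachment point in the 2-fluorophenyl member. That group sits directly on a reacting atom, at one end of the breaking bond C9-N3.

Both reactions give dinitrogen and an open-chain diene, C9, C6, C5, C7, with the aryl group on C9 and a terminal methylene at C7. The C9-C6 double bond is drawn cis, with the aryl group and C5 on the same side.

Every barrier below is an electronic energy at B3LYP-D3(BJ)/def2-SVP; which barrier is the lower is said only for gaps over 1.0 kcal/mol; both members' barriers are counted from the reactant at its lowest located minimum; each structure is the one optimised in the gas phase, with the solvent model added by a single-point calculation.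

The barriers in the gas phase are 8.5 kcal/mol for the 3-furyl member and 9.8 kcal/mol for the 2-fluorophenyl member: the two lie 1.3 kcal/mol apart, and the 3-furyl member has the lower barrier.

In a conductor-like polarizable continuum model of toluene the calculation gives 9.8 kcal/mol for the 3-furyl member and 10.8 kcal/mol for the 2-fluorophenyl member: the two lie 1.0 kcal/mol apart, too close to call.

Set against the gas phase, the conductor-like model of toluene moves the 3-furyl member's barrier by +1.3 kcal/mol and the 2-fluorophenyl member's by +1.0 kcal/mol; the gap between the two, counted as the 2-fluorophenyl member's barrier less the 3-furyl member's, changes from +1.3 kcal/mol to +1.0 kcal/mol, by 0.3 kcal/mol.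

Across 315 counted pairs of 253 reactions in this class, 1.1 kcal/mol is the median size of a barrier's move and 0.2 kcal/mol that of a gap's; eight of ten gaps move by 0.4 kcal/mol or less; 144 of the pairs have a gap that is called in the gas phase: in the conductor-like model of toluene the order is kept in 127 of these, turned round in none and too close to call in 17; the count takes in this pair too.

Where a further pair of the class comes in, the gap in the gas phase stands for the gap in the conductor-like model of toluene, give or take 0.4 kcal/mol in eight cases of ten; the barriers themselves move at least twice as far: 1.1 kcal/mol in the median against 0.2 kcal/mol; what is counted is what the change of medium does to a pair's gap, not the error of the continuum model.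

This pair's own move of the gap, 0.3 kcal/mol, lies within the 0.4 kcal/mol that covers eight cases of ten; the order of the two is called in the gas phase and too close to call in the conductor-like model of toluene.

How often such an estimate holds was counted on some computed cases of the class; for further cases it may hold less often.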